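The groups on and next to the reacting atoms can be read directly from the reaction as drawn: `COC[C:2]1=[CH:5][CH:4]=[CH:1][C@H:8]1[SiH3:6]>>COC[C:2]1=[CH:8][C@H:1]([SiH3:6])[CH:4]=[CH:5]1`. On the left stands a ring of five carbon atoms, C2, C5, C4, C1 and C8 in that order, closed by the bond from C8 back to C2. Its double bonds lie between C2 and C5 and between C4 and C1. C8 is the one saturated ring carbon; it carries a hydrogen and the silyl group, whose silicon is Si6, with three hydrogens of its own. C2 carries a methoxymethyl group, joined through its methylene carbon, and no hydrogen. C5, C4 and C1 carry one hydrogen each. On the right stands a ring of the same five carbons, now with its saturated position at C1, which carries a hydrogen and the silyl group, and with its double bonds between C2 and C8 and between C4 and C5.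

As drawn, from left to right, this step is a [1,5]-sigmatropic shift of a silyl group around a cyclopentadiene ring.

Silicon leaves C8 and arrives at C1, the ring neighbour of C8 other than C2. Si6-C1 forms. Si6-C8 breaks. These are the two bonds to silicon that change, one forming and one breaking, and the silyl group keeps its three hydrogens on both sides of the arrow. Around the ring, the drawn bonds shift as well. C8-C2 rises to a double bond. C4-C5 rises to a double bond. C1-C4 drops to a single bond. C5-C2 drops to a single bond.

As for what stands at these atoms, the carbon that gives up silicon, C8, has the substituted carbon C2 as its direct neighbour, and the methoxymethyl group therefore stands next to the silicon-bearing carbon of the reactant. The carbon that takes up silicon, C1, has C8 and C4 as its ring neighbours, and each of these carries a hydrogen as drawn in the product. The methoxymethyl group lies two ring bonds from C1, counted through C8. Its oxygen stands two bonds from C2, and its own bonds appear in none of the changes above. On the right, C8 carries one hydrogen and lies between C2 and C1, and the methoxymethyl group stays on C2.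

How far a bond has come means the share that it has made of its change in Wiberg bond order between the path's two ends; energies are electronic, at B3LYP-D3(BJ)/def2-SVP, in the gas phase, counted from the minimum at the reactant end of the path. This step's barrier is 15.7 kcal/mol and its reaction energy +2.2 kcal/mol. At the saddle point Si6-C1 measures 2.14 Å (bond order 0.45) and Si6-C8 measures 2.16 Å (bond order 0.41). There the two forming and breaking bonds have come 52% of their way on the mean; in its class, 152 steps computed alike, the median is 51% and eight of ten lie between 49% and 54%: this step lies inside that span. These steps split at their median reaction energy, +1.4 kcal/mol: the half with the lower reaction energies has its saddle points at a median of 50%, the other half at 52%: in this class the bonds have come less far at the saddle points of the steps with the lower reaction energies; this step is of the half with the higher reaction energies. Beside two other classes computed alike, from the most downhill on, each with its median reaction energy and the median of how far the bonds have come at its saddle points: 67 steps of the kind an allylboration of an aldehyde: -36.4 kcal/mol, 38%; 90 steps of the kind a Wolff rearrangement: -23.2 kcal/mol, 40%; this step's own class, 152 steps: +1.4 kcal/mol, 51%. A next step of this step's class has 3 points to allow for around the class's median: eight of ten or more of its steps keep within that; less far the lower that next step's reaction energy. At the more reliable ωB97M-V/def2-TZVP the median reaction energy for the Wolff rearrangement would be about -33 kcal/mol in place of -23.2 kcal/mol.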